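Bonds to account for in `COc1ccc([C:8](=[O:9])[SiH3:1])cc1>>COc1ccc([C:8][O:9][SiH3:1])cc1`: Si1-O9 forms and Si1-C8 breaks. That makes one bond made and one broken, both at Si1. The reactant draws C8-O9 double and the product draws it single, so C8-O9 drops to a single bond.

Now the reactant, atom by atom. C8 is a carbonyl carbon with three neighbours: O9, Si1 and a carbon of the benzene ring. Si1 is the silicon of a silyl group, bonded to three hydrogens and to C8. O9 is bonded to C8 alone. That makes the reactant an acylsilane. The six-membered ring carries a methoxy group para to C8, and the bonds of the ring and of the methoxy group stay as drawn on both sides.

Now the product. Si1 still has its three hydrogens, and its fourth bond goes to O9. O9 now has two neighbours, C8 and Si1. C8 has two neighbours as well, O9 and the ring carbon, and bears no hydrogen, so it is a carbene carbon and the product is a siloxycarbene. Neither side carries a formal charge as drawn. The atoms are the same on both sides, so the step is an isomerisation: the silyl group passes from a carbon to the oxygen attached to that carbon.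

What does it cost to carry Si1 from C8 to O9? Energies are electronic, at B3LYP-D3(BJ)/def2-SVP; the barrier is counted from the minimum at the reactant end of the path; each number in a solvent rests on single points at the gas-phase geometries and is set against the gas phase; 0.5 kcal/mol or less counts as about the same. The path runs from the acylsilane to the siloxycarbene over a single saddle point. The calculation gives a barrier of 33.8 kcal/mol in the gas phase. In the conductor-like model acetonitrile raises the barrier by 0.5 kcal/mol and toluene raises it by 0.3 kcal/mol: both count as about the same as in the gas phase. In SMD acetonitrile raises the barrier by 0.1 kcal/mol and toluene raises it by 0.2 kcal/mol: both count as about the same as in the gas phase. Which of the two continuum models is used, the conductor-like one or SMD, moves the barrier by no more than 0.5 kcal/mol for either solvent. By charge is meant the IAO charge. The labelled atoms are Si1, the silicon of the silyl group, C8, the carbon attached to the ring, and O9, the oxygen on C8; at them Si1-O9 forms, Si1-C8 breaks and C8-O9 drops to a single bond. Signs aside, the labelled atoms bear 0.24 e more charge at the transition state than at the reactant end of the path. In every 100 steps computed alike whose labelled atoms bear over 0.10 e more charge, signs aside, at the transition state, acetonitrile in the conductor-like model lowers the barrier in 62, raises it in 17 and leaves it about the same in 21: this step belongs to the 21 with about the same barrier; in SMD acetonitrile leaves this step's barrier about the same.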